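`O=[c:7]1[o:3][n:9][c:2](-[c:4]2ccc(-c3ncco3)nc2)[o:6]1>>O=[C:7]=[O:3].c1coc(-c2cc[c:4]([N:9]=[C:2]=[O:6])cn2)n1`

`COc1ccc(-c2cc[c:4](-[c:2]3[n:9][o:3][c:7](=O)[o:6]3)cn2)cc1>>COc1ccc(-c2cc[c:4]([N:9]=[C:2]=[O:6])cn2)cc1.O=[C:7]=[O:3]`

The two reactions drawn here belong to one class: read from left to right, each is a loss of carbon dioxide from a dioxazolone to an isocyanate (the Lossen type).

The two structures differ at a single place: the oxazol-2-yl member carries an oxazol-2-yl group on its pyridine ring, and the 4-methoxyphenyl member carries a 4-methoxyphenyl group at that same ring position. The oxazol-2-yl group is a five-membered ring with one oxygen and one nitrogen, joined through the carbon between them. The 4-methoxyphenyl group is a benzene ring with a methoxy group para to its point of attachment. Each reactant also holds a five-membered dioxazolone ring linked to the six-membered pyridine ring. Around the dioxazolone the atoms run C7, O3, N9, C2, O6 and back to C7; C7 bears a carbonyl oxygen outside the ring, and C2 is joined to C4 of the pyridine. The changed group stands on the pyridine carbon para to C4, beside the ring nitrogen, which places it three ring bonds from C4. It is further off: on no reacting atom, and next to none. In both reactions C4-N9 forms; C4-C2, N9-O3 and C7-O6 break. C2-O6 rises to a double bond, and O3-C7 rises to a double bond. The products of each member are carbon dioxide, built from C7, O3 and the carbonyl oxygen, and a pyridine bearing the isocyanate group N9, C2, O6, bound through N9 to C4.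

The geometries come from the gas phase for both media; all barriers here are electronic energies from one level, B3LYP-D3(BJ)/def2-SVP; no lower barrier is named where the two lie within 1.0 kcal/mol; either member's barrier starts from the reactant at its lowest located minimum.

The oxazol-2-yl member's barrier stands at 42.0 kcal/mol and the 4-methoxyphenyl member's at 41.5 kcal/mol in the gas phase; with 0.5 kcal/mol between the two, the barriers are too close to call.

In a conductor-like polarizable continuum model of acetonitrile the calculation gives 41.9 kcal/mol for the oxazol-2-yl member and 40.7 kcal/mol for the 4-methoxyphenyl member, a gap of 1.2 kcal/mol with the 4-methoxyphenyl member as the lower.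

Between the gas phase and the conductor-like model of acetonitrile the two barriers move by -0.1 kcal/mol (the oxazol-2-yl member) and -0.8 kcal/mol (the 4-methoxyphenyl member); the gap, the 4-methoxyphenyl member's barrier less the oxazol-2-yl member's, goes from -0.5 kcal/mol to -1.2 kcal/mol: a move of 0.7 kcal/mol.

For the 269 pairs counted in this class, which 190 reactions make up, a barrier's move has a median size of 0.7 kcal/mol, a gap's move one of 0.4 kcal/mol, and eight of ten gaps move by no more than 0.9 kcal/mol; the order that is called in the gas phase, in 63 pairs, stands in the conductor-like model of acetonitrile in 51, is turned round in none and is too close to call in 12; the count takes in this pair too.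

With a further pair of the class in view, the gap in the conductor-like model of acetonitrile is usually found within 0.9 kcal/mol of the gap in the gas phase; a barrier by itself moves by 0.7 kcal/mol in the median, more than a gap (0.4 kcal/mol) but less than twice as far; none of these numbers says how accurate the continuum model is.

This pair's gap moves by 0.7 kcal/mol, within the allowance of 0.9 kcal/mol; the order of the two is too close to call in the gas phase and called in the conductor-like model of acetonitrile, with the 4-methoxyphenyl member the lower.

How often such an estimate holds was counted on some computed cases of the class; for further cases it may hold less often.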